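`[CH:8]#[N+:5][CH2-:6].CC(=O)[C:4]1=[CH:9]C(=O)C=CC1=O>>CC(=O)[C@:4]12C(=O)C=CC(=O)[C@H:9]1[CH2:6][N:5]=[CH:8]2` is the acetyl member, and `[CH:8]#[N+:5][CH2-:6].COC(=O)[C:4]1=[CH:9]C(=O)C=CC1=O>>COC(=O)[C@@:4]12C(=O)C=CC(=O)[C@@H:9]1[CH2:6][N:5]=[CH:8]2` is the methoxycarbonyl member.

Taken from left to right as drawn, each of the two reactions is a 1,3-dipolar cycloaddition of a nitrile ylide to an alkene.

The single change between the two structures is the group on C4: an acetyl group in the acetyl member, a methoxycarbonyl group in the methoxycarbonyl member. The left-hand side of each reaction holds two molecules. One is the nitrile ylide, a chain of C8, N5 and C6, with one hydrogen on C8, two hydrogens on C6, a positive formal charge on N5 and a negative formal charge on C6. The other is a six-membered ring with two ring carbonyl groups and the ring double bond C4-C9. The right-hand side holds one neutral molecule, in which a five-membered ring containing the nitrogen is fused to the six-membered ring. Two bonds form in both reactions, C8-C4 and C6-C9, and C4-C9 drops to a single bond. The carbon-nitrogen triple bond of the left-hand side is a carbon-nitrogen double bond on the right-hand side, and both formal charges are gone. The changed group stands directly on C4, an atom whose bonds change, on both sides of each reaction, and C4 is bonded to C9. On the right-hand side, C4 has four carbon neighbours: C8, C9, a ring carbonyl carbon and the carbonyl carbon of the changed group. That carbonyl carbon bears a methyl group in the acetyl member and a methoxy group in the methoxycarbonyl member.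

The structures of reactants and products were optimised once, at B3LYP-D3(BJ)/def2-SVP, and their harmonic frequencies come from that level too; a reaction energy is, for both members, the difference between the separate, relaxed molecules of the two sides, left-hand side subtracted from right-hand side; only the kind of energy changes; level and medium stay B3LYP-D3(BJ)/def2-SVP and the gas phase; a difference of 1.0 kcal/mol or less is too close to call; above that, the lower reaction energy is the more negative or less positive one; in the free energies the temperature is 298.15 K and each molecule is an ideal gas at 1 atm; both reactions join two molecules into one; the entropy lost with the free motion of two molecules enters only the free energy, with a plus sign.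

The acetyl member has a reaction energy of -66.7 kcal/mol in electronic energy, the methoxycarbonyl member one of -67.3 kcal/mol, 0.6 kcal/mol from each other: no lower member is named.

For the reaction energy in free energy the calculation returns -47.6 kcal/mol for the acetyl member and -48.7 kcal/mol for the methoxycarbonyl member: the methoxycarbonyl member is lower in reaction energy by 1.1 kcal/mol.

On paper, the methoxycarbonyl member's reaction forwards and the acetyl member's backwards add up to an exchange, whose energy is the methoxycarbonyl member's reaction energy less the acetyl member's.

As the kind of energy changes, the acetyl member's reaction energy shifts by +19.1 kcal/mol, the methoxycarbonyl member's by +18.6 kcal/mol; the difference between the two changes by 0.5 kcal/mol, from -0.6 kcal/mol to -1.1 kcal/mol.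

In this class, where 149 pairs of 176 reactions are counted, 0.6 kcal/mol is the median size of a difference's change, 19.3 kcal/mol that of a reaction energy's shift; in eight pairs out of ten the change is 1.0 kcal/mol or less; of 115 pairs with a lower member in electronic energy, that member is still the lower in free energy in 103, the other one in none, and the call is too close in 12; the pairs counted for the class include this pair.

If a further pair from the class is to be judged, estimate the difference in free energy by the one in electronic energy; eight times out of ten the two lie within 1.0 kcal/mol; the ranking is kept in 103 of 115 ranked pairs; single reaction energies are shifted at least twice as much, 19.3 kcal/mol against 0.6 kcal/mol in the median; the counts compare one setting with the other and give no verdict on the harmonic treatment.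

Held against that rule, this pair's difference changes by 0.5 kcal/mol, within the rule's 1.0 kcal/mol; no ranking can be given in electronic energy; in free energy the methoxycarbonyl member is the lower.

How often such an estimate holds was counted on some computed cases of the class; for further cases it may hold less often.

B3LYP-D3(BJ)/def2-SVP puts the electronic reaction energies too high: on the same geometries ωB97M-V/def2-TZVP gives -73.8 kcal/mol for the acetyl member and -74.5 kcal/mol for the methoxycarbonyl member.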